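What happens in `C[C:3](F)=[CH2:5].Fc1c(F)c(F)c([C:2](=[O:4])[O:8][OH:10])c(F)c1F>>C[C@:3]1(F)[CH2:5][O:10]1.Fc1c(F)c(F)c([C:2]([OH:4])=[O:8])c(F)c1F`, how high is its barrier, and what does its saddle point look like?

The first thing the forecaster thought about was the pentafluorophenyl ring. Let me set the scene before we follow that thought. The step drawn here, read from left to right, is an epoxidation of an alkene by a peracid (the Prilezhaev reaction). Partner A is `[CH2:5]=[C:3](C)F`, which bears C3 and C5, and partner B is `[O:4]=[C:2]([O:8][OH:10])c1c(F)c(F)c(F)c(F)c1F`, which bears C2, O4, O8, H10 and O10.

Take it slowly, and read the drawing before touching any number. Partner A has a double bond between C3 and C5, with the fluorine and the methyl group on C3. In partner B, C2 carries O4 and is joined through O8 to O10, and H10 sits on O10. Comparing the two sides of the arrow, C5-O10, C3-O10 and H10-O4 form, and O10-O8 and O10-H10 break. C5-C3 drops to a single bond, O8-C2 rises to a double bond, and C2-O4 drops to a single bond.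

Now back to the forecaster. The forecaster reasoned that the strongly withdrawing ring should make O10 more electrophilic and the departing acid more willing to leave. It thought of partner B as an aggressive oxidant. The forecaster thought the fluorine on C3 would withdraw and also donate a lone pair, so it expected the alkene to be mildly deactivated. The forecaster judged that the activated oxidant and the deactivated alkene should balance, and that the entropic cost of organising the cyclic array should come on top. For the saddle point, the forecaster expected the peroxide bond to be clearly stretched. It pictured H10 still sitting on O10 and the bond between them only slightly lengthened. The forecaster expected the new carbon-oxygen bonds to be still long. The forecaster concluded that the transition state should be central overall, with the stretched peroxide bond weighed against the untouched proton and the long new bonds.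

Let us leave the forecast there and open the calculation. The setting, unless another is named: free energy (harmonic, 1 M), ωB97M-V/def2-TZVP//B3LYP-D3(BJ)/def2-SVP, the gas phase, with a barrier measured from the complex of the two partners. A first figure for the climb is a 10.2 kcal/mol barrier at B3LYP-D3(BJ)/def2-SVP in the gas phase, in electronic energy, above the separated molecules. Next comes a 25.0 kcal/mol barrier at ωB97M-V/def2-TZVP//B3LYP-D3(BJ)/def2-SVP in the gas phase, in free energy (harmonic, 1 M), above the complex of the two partners. The blind forecast of 21.0 kcal/mol for the barrier in free energy (harmonic, 1 M) above the complex of the two partners at ωB97M-V/def2-TZVP//B3LYP-D3(BJ)/def2-SVP in the gas phase turned out 4.0 kcal/mol too low. For the step as a whole, the calculation has a reaction energy of -57.2 kcal/mol at ωB97M-V/def2-TZVP//B3LYP-D3(BJ)/def2-SVP in the gas phase, in free energy (harmonic, 1 M), between the minima at the two ends of the path.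

How is the cost of the climb shared between the partners? The electronic distortion energy of partner B at B3LYP-D3(BJ)/def2-SVP in the gas phase, 26.0 kcal/mol, is larger than that of partner A, 1.6 kcal/mol. Against that stands an electronic interaction energy of -17.3 kcal/mol between the two distorted partners at the transition state at B3LYP-D3(BJ)/def2-SVP in the gas phase. Between the frontier orbitals of the two partners, the gap from the HOMO of partner A to the LUMO of partner B at B3LYP-D3(BJ)/def2-SVP, 4.6 eV, is smaller than the gap from the HOMO of partner B to the LUMO of partner A at B3LYP-D3(BJ)/def2-SVP, 8.2 eV.

Now we can look at the saddle point itself. The path runs in one stage, and the saddle point has a single imaginary frequency of 413i cm-1. In that motion, of the stretching of the several forming and breaking bonds in the imaginary mode, C5-O10 makes up 38%, and of the stretching of the several forming and breaking bonds in the imaginary mode, O10-O8 makes up 32%.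

For the peroxide bond the calculation has O10-O8 at 1.43 Å at the reactant end of the path and O10-O8 at 1.83 Å at the transition state. The forecast of 1.88 Å for O10-O8 turned out 0.05 Å too long, which counts as a hit. Turning to the proton, the optimised structure has O10-H10 at 0.99 Å at the reactant end of the path and O10-H10 at 1.00 Å at the transition state. The forecast of 1.02 Å for O10-H10 turned out 0.02 Å too long, which counts as a hit. Around O10 and O4 the remaining distances are C5-O10 at 2.08 Å, C3-O10 at 2.13 Å and H10-O4 at 1.67 Å.

Lengths alone leave one question open, so we need a common scale for all the bonds. By bond order is meant the Wiberg bond order in the IAO basis, by charge the IAO charge, at B3LYP-D3(BJ)/def2-SVP. At the oxygen that stays with the acid, the calculation has O8 with a charge of -0.14 e at the reactant end of the path and O8 with a charge of -0.32 e at the transition state. On the common scale, O10-O8 stands at 47% of its change in bond order. For the new bonds to carbon, C5-O10 stands at 35% of its change in bond order, and C3-O10 stands at 24% of its change in bond order. Around the proton, H10-O4 stands at 13% of its change in bond order, and O10-H10 stands at 8% of its change in bond order. On average the several forming and breaking bonds stand at 25% of their change in bond order. The blind forecast that the transition state would be central does not hold: the saddle point is early.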